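A methyl group and a carbonyl oxygen sit at the carbon end of the moving bond, and a hydrogen and an aromatic ring carbon sit at its nitrogen end, in this acetamide: `[CH3:3][C:6](=[O:5])[NH:7][c:2]1nc2ccc(-c3cc(C)c4C(=O)N([C@@H](C)C5CC5)Cc4c3)nn2[cH:4]1`. Label by label, C6 carries the methyl carbon C3 and the oxygen O5, and N7 carries H7 and C2. C2 belongs to a five-membered aromatic ring fused to a six-membered ring with adjacent nitrogens; its neighbours in the five-membered ring are C4, which bears a hydrogen, and a ring nitrogen. Far along the six-membered ring hangs a benzene ring fused to a lactam, whose nitrogen bears a cyclopropylethyl group, and that end stays out of this note.

Behind structures and energies stands a neural network potential, OrbMol v2. The turning part is the acetyl group: C3 and O5 swing together around C6-N7, relative to H7 and C2. What happens here is a turn around the carbon-nitrogen bond of an N-aryl amide. The two end shapes differ in what faces the carbonyl oxygen. The side of O5 is held by C2 at the start and by H7 at the end.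

The drawing leaves several things open. Does N7 keep its bonds in one plane on the way over, or does it fold? Does C6-N7 stretch at the top, and do the other bonds at C6 respond? Does the ring follow the turn about N7-C2? What does the trip cost in each direction, and how many routes over the top does this cover?

The torsion angle O5-C6-N7-H7 reads 66° at the transition state, against about 180° at the start and about 0° at the end. The torsion O5-C6-N7-C2 is about 0° at the start, -63° at the saddle and about 180° at the end. At the saddle point both groups on N7 lean toward O5, one on each face of the carbonyl plane. At the start C6-N7 is 1.37 Å, at the saddle point 1.45 Å, at the end 1.38 Å. C6-O5 reads 1.20 Å at the transition state, against 1.21 Å at the start and 1.21 Å at the end. At the start C6-C3 is 1.51 Å, at the transition state 1.50 Å, at the end 1.50 Å. The sum of the three bond angles at N7 goes from 360° at the start to about 340° in the transition structure and to 360° at the end. At the start the twist about N7-C2 (zero when flat) is about 0°, at the saddle point about 25°, at the end about 0°.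

These shapes and the energies below come from the same calculation. The potential imitates ωB97M-V with def2-TZVPD. Now for the cost of the turn. Barriers start from the starting minimum, in gas-phase electronic energy. The path climbs to a saddle point 18.6 kcal/mol above the start. The barrier comes from a single initial conformer. The end lies 3.9 kcal/mol above the start; the same summit gives a barrier of 14.7 kcal/mol for the way back. Just one of the two ways over the top was followed.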